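In `C[S@@:6](=[N:5]C(=O)CC#N)[C:1](C)(C)[CH3:2]>>C[S:6][NH:5]C(=O)CC#N.C[C:1](C)=[CH2:2]` one bond has to be made and two have to be broken: H2-N5 forms, while H2-C2 and C1-S6 break. The reactant is a sulfilimine, and its sulfur, S6, is drawn as a stereocentre. S6 carries three groups: a methyl group, a tert-butyl group attached through its quaternary carbon C1, and N5, joined to S6 by a double bond as drawn. N5 bears no hydrogen in the reactant; its substituent is an acyl group, whose carbonyl carbon is joined to a methylene group that ends in a cyano group. H2 stands on C2, one of the three methyl carbons of the tert-butyl group, and C1 carries the other two methyl groups beside C2. The step gives two molecules. C2-C1 rises to a double bond in one of them, the alkene isobutene, whose methylene end is C2. The other is a sulfenamide: N5 now bears the former H2, and a single bond joins N5 to S6 as drawn.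

Of this reaction's class 40 reactions are computed by us and summarised on a card (the numbers of one class's reactions, counted together); each is, as drawn, a syn elimination of a sulfilimine over five centres, the nitrogen taking the beta hydrogen, giving an alkene and a sulfenamide; without exception they start from an N-acylsulfilimine with an ethyl group or a tert-butyl group on sulfur, or an N-sulfonylsulfilimine with an ethyl group or a tert-butyl group on sulfur. The level is ωB97M-V/def2-TZVP//B3LYP-D3(BJ)/def2-SVP in the gas phase, the energies are electronic, and a barrier counts from the minimum at the reactant end of the path. The barriers on the card centre on a median of 33.9 kcal/mol and, for eight of ten, stay between 30.0 kcal/mol and 35.7 kcal/mol. With each member left out in turn, the median of the others misses its barrier by 1.7 kcal/mol on the mean and comes within two kcal/mol for 70% of them. For this reaction, left out of the count, the card says 34.0 kcal/mol. The calculation on this reaction itself puts the barrier at 32.3 kcal/mol. Against the card's middle eight tenths this barrier lies inside the span. The estimate is 1.7 kcal/mol too high; this miss is about as large as the card's mean error, 1.7 kcal/mol. At the saddle point, in eight of ten of the card's reactions H2-N5 measures between 1.40 Å and 1.47 Å; the card's estimate is 1.43 Å, the calculated length 1.48 Å; in eight of ten of the card's reactions H2-C2 measures between 1.25 Å and 1.30 Å; the card's estimate is 1.28 Å, the calculated length 1.24 Å; in eight of ten of the card's reactions C1-S6 measures between 2.39 Å and 2.55 Å; the card's estimate is 2.41 Å, the calculated length 2.56 Å.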